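`CC(=O)[N-:6]/[N+:9](C)=[N:1]/C.c1coc([C:2]#[CH:3])c1>>CC(=O)[N:6]1[N:9](C)[N:1](C)[CH:3]=[C:2]1c1ccco1`

`C/[N:1]=[N+:9](\C)[N-:6]C(=O)C(F)(F)F.c1coc([C:2]#[CH:3])c1>>C[N:1]1[N:9](C)[N:6](C(=O)C(F)(F)F)[C:2](c2ccco2)=[CH:3]1`

Each of the two reactions drawn here, read from left to right, is a 1,3-dipolar cycloaddition of an azimine to an alkyne.

Same in both: the alkyne partner, a furan with an ethynyl group on the ring carbon next to the ring oxygen. C2 is the alkyne carbon bonded to the furan; C3 is the terminal alkyne carbon and carries a hydrogen. Also the same: the three-nitrogen chain N1, N9, N6. N1 carries a methyl group and is drawn double-bonded to N9. N9 carries a second methyl group and a formal positive charge. N6 carries a formal negative charge and an acyl group.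

Bonds, told once for both: N1-C3 forms and N6-C2 forms, and these close the ring. N1-N9 drops to a single bond. C3-C2 is drawn triple in the alkyne and double in the product. No bond breaks in either reaction as drawn.

The one change is the group on N6, an atom that takes a new bond. The acetyl member, drawn first, has an acetyl group there; the trifluoroacetyl member, drawn second, has a trifluoroacetyl group. In both, a carbonyl carbon is bonded directly to N6. That carbonyl carbon holds a methyl group in the acetyl member and a trifluoromethyl group in the trifluoroacetyl member.

Each product is a neutral five-membered ring of three nitrogens and two carbons, running N6, N9, N1, C3, C2. C2 carries the furan, C3 its hydrogen, N1 and N9 their methyl groups, and N6 its acyl group.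

The two barriers have one kind of zero: the separated molecules; two barriers that lie 1.0 kcal/mol or less apart count as too close to call; the geometries come from the gas phase for both media; the barriers are told in electronic energy, all of them at B3LYP-D3(BJ)/def2-SVP.

The acetyl member comes to a barrier of 4.9 kcal/mol in the gas phase, the trifluoroacetyl member to one of 5.0 kcal/mol; the gap, 0.1 kcal/mol, is too close to call.

In a conductor-like polarizable continuum model of toluene one finds a barrier of 6.2 kcal/mol for the acetyl member and of 7.9 kcal/mol for the trifluoroacetyl member: the acetyl member has the lower one, by 1.7 kcal/mol.

The change from the gas phase to the conductor-like model of toluene moves the acetyl member's barrier by +1.3 kcal/mol and the trifluoroacetyl member's by +2.9 kcal/mol; with its sign, as the trifluoroacetyl member's barrier less the acetyl member's, the gap reads +0.1 kcal/mol and then +1.7 kcal/mol: a move of 1.6 kcal/mol.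

Taking the counted pairs of the class together, 532 pairs of 359 reactions, the sizes of the moves have these medians: 2.0 kcal/mol for a barrier, 0.6 kcal/mol for a gap; for eight of ten gaps the move is 1.2 kcal/mol or less; 355 of the pairs have a gap that is called in the gas phase: in the conductor-like model of toluene the order is kept in 325 of these, turned round in 2 and too close to call in 28; this pair is among those counted.

As for a further pair of this class, carry the gap over from the gas phase to the conductor-like model of toluene unchanged and allow 1.2 kcal/mol, which covers eight cases of ten; against a gap's 0.6 kcal/mol, a barrier's own median move is 2.0 kcal/mol: twice as much or more; the 1.2 kcal/mol comes from the spread of the gaps' moves and holds nothing of the error of the continuum model.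

This pair's own move of the gap, 1.6 kcal/mol, lies beyond the 1.2 kcal/mol of eight in ten; and an order that cannot be called in the gas phase is called in the conductor-like model of toluene: the lower barrier is the acetyl member's.

How often such an estimate holds was counted on some computed cases of the class; for further cases it may hold less often.

B3LYP-D3(BJ)/def2-SVP puts the gas-phase barriers too low: on the same geometries ωB97M-V/def2-TZVP gives 10.9 kcal/mol for the acetyl member and 12.4 kcal/mol for the trifluoroacetyl member. By those values the acetyl member has the lower barrier.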